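`C[n:3]1[n:1][n:5][c:4](-c2ccc(C#N)cc2)[n:8]1`

Which bonds change when this tetrazole gives up its dinitrogen, and what margin do I keep on a step like it?

Start with the drawing, where a methyl group sits on N3 and a phenyl ring sits on C4: `C[n:3]1[n:1][n:5][c:4](-c2ccc(C#N)cc2)[n:8]1>>C[N-:3][N+:8]#[C:4]c1ccc(C#N)cc1.[N:1]#[N:5]`. As drawn, from left to right, this step is a loss of dinitrogen from a 2-substituted tetrazole to a nitrile imine. That phenyl ring carries a cyano group para to C4. N1, N5 and N8 carry no group at all. The reactant is a five-membered ring of four nitrogens and one carbon, with a methyl group and the substituted phenyl ring as its two substituents. Going round it, N3 is bonded to N1, N1 to N5, N5 to C4, C4 to N8, and N8 back to N3. Two bonds break: C4-N5 and N3-N1. The product side holds two separate molecules. One is dinitrogen, made of N1 and N5, with N1-N5 drawn as a triple bond. The other is the open-chain nitrile imine, in which the methyl-bearing N3 is bonded to N8 and N8 to C4. There N3 carries a negative formal charge, N8 a positive one, and C4-N8 is drawn as a triple bond. No pair of atoms apart in the reactant is bonded on the product side.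

Reaction energies are differences between the separate, relaxed molecules of the two sides; the energies are electronic, in the gas phase; both levels are run on one set of geometries, from B3LYP-D3(BJ)/def2-SVP. From B3LYP/def2-SVP to B3LYP-D3(BJ)/def2-SVP this step's reaction energy goes from 24.3 kcal/mol to 28.4 kcal/mol; that is a shift of +4.1 kcal/mol. For this class (274 counted steps), the same change of level shifts the reaction energy by +3.6 kcal/mol in the median, by +2.9 kcal/mol to +4.3 kcal/mol in eight of ten; this step, one of those counted, lies inside that span. Given a further step of the class, the class's rule gives its reaction energy at B3LYP-D3(BJ)/def2-SVP as the one at B3LYP/def2-SVP plus 3.6 kcal/mol, with a margin of 0.7 kcal/mol, that span's farthest reach from its median; the margin tells how well the one level can stand in for the other in this class, not how accurate either is. Worked on this step, 24.3 kcal/mol plus 3.6 kcal/mol makes 27.9 kcal/mol; the value computed at B3LYP-D3(BJ)/def2-SVP is 28.4 kcal/mol, a gap of 0.5 kcal/mol, inside the margin.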